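Bonds to make and break in `Fc1ccccc1S[C:9]([O:8][CH2:1][CH:3]=[CH2:4])=[S:7]>>Fc1ccccc1S[C:9](=[O:8])[S:7][CH2:4][CH:3]=[CH2:1]`: S7-C4 forms and O8-C1 breaks.

The step drawn here, read from left to right, is a [3,3] rearrangement of an O-allylic thiono compound to the S-allylic thiolo compound, drawn as one step.

In the reactant, C9 is bound to three heteroatoms: S7 by a double bond, O8 by a single bond, and an unlabelled sulfur by a single bond. That unlabelled sulfur carries a benzene ring with fluorine on the ortho carbon. O8 bears the allyl chain: C1 is a methylene carbon, C3 carries one hydrogen, and C4 is the methylene end, joined to C3 by a double bond. Neither C1 nor C4 has a substituent beyond the atoms already named. In the product, S7 is bound to C9 and C4, and O8 to C9 alone. C9-O8 rises to a double bond and S7-C9 drops to a single bond. On the chain, C1-C3 rises to a double bond and C3-C4 drops to a single bond. At the saddle point the reacting atoms form a ring of six atoms, chair in shape.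

Every structure stays as optimised in the gas phase; a solvent model changes the energy alone; every barrier is taken from the reactant at its lowest located minimum; all barriers rest on electronic energies from B3LYP-D3(BJ)/def2-SVP. For this step the calculation gives a barrier of 23.1 kcal/mol in the gas phase and of 22.3 kcal/mol in a conductor-like polarizable continuum model of toluene: a change of -0.8 kcal/mol. In the class as counted, 367 steps, a median shift of -0.9 kcal/mol is found, and a span of -1.3 kcal/mol to -0.3 kcal/mol for eight of ten; this step, itself counted, lies within that span. Should a further step of the class come up, take 0.9 kcal/mol off the value in the gas phase, and the result estimates that step's barrier in the conductor-like model of toluene; the margin on that is 0.6 kcal/mol, the span's greatest distance from the median; that margin is on the change of medium alone; the margin of this class is larger than half of its median shift (0.6 kcal/mol against 0.9 kcal/mol): in eight of ten counted steps the barrier shifts the same way, by -1.3 kcal/mol at one end and -0.3 kcal/mol at the other. Taking this step as the case, 23.1 kcal/mol less 0.9 kcal/mol is 22.2 kcal/mol; computed in the conductor-like model of toluene, the barrier is 22.3 kcal/mol, and that leaves 0.1 kcal/mol, inside the margin; the barrier in the gas phase, left as it is, lies 0.8 kcal/mol from the value computed in the conductor-like model of toluene.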